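`C[C:7](CSc1nc(N[NH2:4])c2c(c1C#N)CCCC2)=[O:6].[RuH:3]<-1<-2<-3<-4<-56(<-[NH2:8]CC[N]6S(=[O:5])(C)=O)<-[cH]6[c]5(C)[cH]1[c]2(C)[cH]4[c]63C`

The organic partner is a methyl ketone with carbonyl carbon C7 and oxygen O6; its other arm is a methylene joined through sulfur to a pyridine ring, which bears a nitrile and a hydrazine group and is fused to a six-membered carbocycle. No atom of this ketone is bonded to the metal. Instead, Ru3 carries hydride H3, and nitrogen N8 of the attached diamine carries proton H8, within a five-membered ring closed by the metal. The step reads:

`C[C:7](CSc1nc(N[NH2:4])c2c(c1C#N)CCCC2)=[O:6].[RuH:3]<-1<-2<-3<-4<-56(<-[NH2:8]CC[N]6S(=[O:5])(C)=O)<-[cH]6[c]5(C)[cH]1[c]2(C)[cH]4[c]63C>>C[C@@H:7](CSc1nc(N[NH2:4])c2c(c1C#N)CCCC2)[OH:6].[Ru:3]<-1<-2<-3<-4<-56([N](CC[NH:8]6)S(C)(=O)=[O:5])<-[c]6(C)[cH]1[c]5([cH]4[c]2([cH]36)C)C`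

At the start Ru3 carries mesitylene and a mesylated ethylenediamine. The step is the reduction of a carbonyl group by a ruthenium hydride and the amine bound beside it. In the drawing C7-H3 and O6-H8 form, and Ru3-H3 and N8-H8 break. The neural network potential OrbMol v2 yielded both geometries and energies. The two drawn molecules lie together as a single complex at the start and at the end.

The forecaster saw the structures, the type of step, the method and a remark on the start, but no number. The forecaster paired hydride H3 with the acidic proton H8 on N8 and judged that the two fitted across the carbonyl in a six-membered arrangement. It reasoned that the start was probably already a tight complex, with H8 attached to O6 by a hydrogen bond, leaving a small barrier and little reorganisation. It judged that the electron-rich mesitylene ring pushed density onto ruthenium and made H3 more hydridic, while the mesyl group helped stabilise the amide-type product. It reasoned that the sulfur-bearing methylene slightly increased the electrophilicity of C7, that the methyl group added only modest hindrance, and that the heteroaryl group lay away from the metal and offered weak contacts with the arene. It expected an asynchronous concerted step in which H3 moved to C7 first and H8 followed late, once O6 had become strongly basic, leaving the bond from Ru3 to H3 moderately stretched at the transition state. It reasoned that the gain from the alcohol bonds was offset by the loss of the metal hydride and the creation of an unsaturated metal, and it placed the step slightly uphill.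

The hydride still bridges metal and carbon at the saddle point, nearer to carbon, while the proton is on the move. C7-H3 is 1.23 Å at the top, and Ru3-H3 is 1.91 Å at the top. On C7-H3 in the transition state the forecaster said 1.55 Å, which is 0.32 Å too long, and for Ru3-H3 in the transition structure the guess came to 1.70 Å, 0.21 Å too short. N8-H8 is 1.15 Å at the top, and at the top O6-H8 comes to 1.35 Å. At the top Ru3-N8 measures 2.09 Å, and O6-C7 is 1.32 Å at the top. At the top the angle Ru3-H3-C7 comes to 152°, and the angle N8-H8-O6 measures 165° at the top. A further contact joins the hydrazine group to a sulfonyl oxygen: at the outset H4···O5 is 2.0 Å, at the top 2.1 Å, at the finish 2.0 Å. No bond lengths are given for the start and the end, as too few were checked. The path runs through to the alcohol, and it is less sure that no ion pair, with the hydride alone moved, lies on the way behind a saddle point of its own.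

OrbMol v2 approximates ωB97M-V/def2-TZVPD, and a small network trained at this level on like steps corrected the electronic energies. Zero-point energy is missing from the electronic energies, and a hydrogen moves in this step. The scale is gas-phase electronic energy, from the starting form. The step passes through a saddle point 19.3 kcal/mol above the start. Just one starting arrangement and conformer of the partners was followed. For the barrier the guess came to 8.0 kcal/mol, 11.3 kcal/mol too low. The second minimum sits 4.4 kcal/mol above the first, with a return barrier of 14.9 kcal/mol. For the end minus the start the guess stood at 2.0 kcal/mol, 2.4 kcal/mol too low.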